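The question: what is the barrier of the step `c1c2/C(C(=O)Nc2ccc1C(c1ccco1)=O)=C/c1cc([c:9]([O-:4])c(Br)c1)Cl.C[CH2:6][Br:5]>>c1(cc(cc(Cl)[c:9]1[O:4][CH2:6]C)/C=C1/c2c(NC1=O)ccc(C(=O)c1ccco1)c2)Br.[Br-:5]`, and which number goes by that name? In the substrate the formal negative charge stands on O4, and O4 is bonded to the ring carbon C9. The two ring carbons next to C9 bear a chlorine and a bromine. In the bromoethane, C6 bears Br5, two hydrogens and a methyl group. Between the two sides of the arrow, O4-C6 forms and C6-Br5 breaks, and Br5 appears as bromide.

The drawing shows a displacement of halide from an alkyl halide by an aryloxide.

How high is the saddle point of this step? How does that height change with the kind of energy quoted? And how does it change with the zero chosen for two partners?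

For this step, the measure is gas-phase electronic energy, from the isolated molecules, unless noted. A neural network potential named OrbMol v2 yielded the structures and energies. The calculation finds for the saddle point a barrier of 14.3 kcal/mol, in electronic energy, above the isolated molecules. The barrier rests on one starting conformer.

Now the kind of energy. The treatment of low modes after Grimme gives each vibration an entropy between that of a harmonic oscillator and that of a free rotor, closer to the rotor the softer the vibration, while zero-point energy and enthalpy stay harmonic. In free energy (298 K and 1 atm, low modes after Grimme), the barrier from the separated molecules lies 12.9 kcal/mol above its value in electronic energy. The saddle point then stands at a barrier of 27.2 kcal/mol, in free energy, above the separated molecules.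

Now the zero. Two partners offer two of them: the molecules apart, and the two molecules in contact in one minimum. With the second zero, the electronic figure for the saddle point is a barrier of 23.4 kcal/mol, in electronic energy, above the complex of both partners. The electronic barrier is 9.1 kcal/mol higher from the two partners' complex than from the isolated molecules. In free energy, the second zero gives a barrier of 24.5 kcal/mol, in free energy, above the two partners' complex. The potential aims to copy ωB97M-V in def2-TZVPD.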